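In the structures as drawn, `COC(=O)c1ccc(/[C:4]([CH:2]=[CH2:9])=[CH:7]/[CH:8]=[C:1]=O)cc1>>COC(=O)c1ccc([C:4]2=[CH:2][CH2:9][C:1](=O)[CH:8]=[CH:7]2)cc1`, the benzene ring with its methyl ester group stands on C4, which also carries the vinyl arm C2-C9 and the double bond to C7. The other end of the chain is C1, which holds the ketene oxygen and a double bond to C8, while C9 is a methylene end with no substituent. Counted along the chain, C4 lies two bonds from C9 and three bonds from C1.

The step drawn here, read from left to right, is a six-electron ring closure of a dienylketene to a cyclohexa-2,4-dienone. One new bond is needed: C1-C9 forms. The product holds a six-membered ring. The drawn double bonds change places as well: C1-C8, C7-C4 and C2-C9 each drop to a single bond, while C8-C7 and C4-C2 each rise to a double bond.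

This leaves several open questions. How far has the new bond closed at the saddle point? Do the other five bonds keep pace with it? Do the charges at the two joining atoms move? How high is the climb, and where does the step end?

Charges are IAO charges and bond orders are Wiberg bond orders in the IAO basis, at B3LYP-D3(BJ)/def2-SVP. The optimised saddle point has C1-C9 measuring 2.20 Å at the transition state, against C1-C9 measuring 1.53 Å at the product end of the path. C1-C9 has made 28% of its change in bond order at the transition state. Among the three bonds drawn double in the reactant, the same point has C1-C8 with a bond order of 1.44, C7-C4 with a bond order of 1.48 and C2-C9 with a bond order of 1.61. The same point also has C8-C7 with a bond order of 1.31 and C4-C2 with a bond order of 1.21. This is an early transition state, and along the path the bonds change in one stage.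

At the ketene carbon, the calculation places C1 with a charge of 0.45 e at the reactant end of the path beside C1 with a charge of 0.40 e at the transition state. The methylene end has C9 with a charge of -0.28 e at the reactant end of the path beside C9 with a charge of -0.32 e at the transition state.

Now the energies. In what follows, energies are given in enthalpy at ωB97M-V/def2-TZVP//B3LYP-D3(BJ)/def2-SVP in the gas phase, unless something else is named, and a barrier is counted from the minimum at the reactant end of the path. On the geometries optimised at B3LYP-D3(BJ)/def2-SVP, the saddle point's and those of the minima on both sides, the barrier in enthalpy above the minimum at the reactant end of the path in the gas phase comes to 5.9 kcal/mol at B3LYP-D3(BJ)/def2-SVP, 5.6 kcal/mol at B3LYP-D3(BJ)/6-31G(d), 8.7 kcal/mol at M06-2X/6-31G(d), 5.1 kcal/mol at PBE0-D3(BJ)/def2-SVP and 9.8 kcal/mol at ωB97M-V/def2-TZVP. What does a continuum medium do to this barrier? Going from the gas phase to the SMD (solvation model based on density) continuum model of acetonitrile at B3LYP-D3(BJ)/def2-SVP, in electronic energy, moves the barrier, counted from the minimum at the reactant end of the path, by 0.7 kcal/mol, which counts as about the same. The ring closure ends with a reaction energy in enthalpy between the minima at the two ends of the path at ωB97M-V/def2-TZVP//B3LYP-D3(BJ)/def2-SVP in the gas phase that comes to -27.6 kcal/mol.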